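What sits on the reacting atoms? Look at the drawing with me: `[CH:5]#[N+:6][O-:3].CC[C:8](C(C)(C)C)=[S:2]>>CC[C@:8]1(C(C)(C)C)[O:3][N:6]=[CH:5][S:2]1`. You see an ethyl group and a tert-butyl group on C8, beside its double bond to S2, and one hydrogen on C5. As drawn, from left to right, this step is a 1,3-dipolar cycloaddition of a nitrile oxide to a thiocarbonyl group.

Take the left side molecule by molecule. One partner is a nitrile oxide whose only substituent is that hydrogen: C5 is triple-bonded to N6, N6 has a formal plus charge, and O3 has a formal minus charge. The other partner is a thioketone, with C8 as its thiocarbonyl carbon. What do you find on the right? You find one neutral molecule, built around a ring of five atoms. Go round it: C8, O3, N6, C5, S2. The formal charges on N6 and O3 are gone on this side. Which bonds are new? Two bonds form, C5-S2 and O3-C8. And which are gone? No pair of bonded atoms is parted. S2-C8 drops to a single bond, and C5-N6, triple on the left, is a double bond on the right. C8 now has four different neighbours, namely the ethyl group, the tert-butyl group, O3 and S2, and the product is drawn with one configuration at that centre.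

Reaction energies are differences between the separate, relaxed molecules of the two sides; electronic energies in the gas phase are used throughout; the geometries come from B3LYP-D3(BJ)/def2-SVP and stay the same at both levels. At B3LYP-D3(BJ)/def2-SVP this step's reaction energy is -42.5 kcal/mol; at ωB97M-V/def2-TZVP it is -48.3 kcal/mol, a shift of -5.8 kcal/mol. Within the class, over 71 counted steps, the same change of level shifts the reaction energy by -7.5 kcal/mol in the median, by -9.4 kcal/mol to -6.5 kcal/mol in eight of ten; this step, one of those counted, lies over that span. With a further step of this class in hand, its reaction energy at B3LYP-D3(BJ)/def2-SVP less 7.5 kcal/mol stands for the one at ωB97M-V/def2-TZVP; 1.9 kcal/mol is the margin (how far that span reaches from its median); such a margin covers the move from one level to the other and says nothing of the error left at the second. Worked on this step, -42.5 kcal/mol less 7.5 kcal/mol makes -50.0 kcal/mol, against -48.3 kcal/mol at ωB97M-V/def2-TZVP; the two values lie 1.7 kcal/mol apart, inside the margin; a step beyond the span's end nearer the median can still lie inside the margin, which is the span's longer side.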